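The reaction as drawn is `CC(C)(C)CNC(=O)c1ccc(-c2ccc([CH:5]=[CH2:1])nc2C(=O)Nc2ccc3c(N)nccc3c2)c(C(=O)O)c1.C1CC[CH:6]CC1>>CC(C)(C)CNC(=O)c1ccc(-c2ccc([CH:5][CH2:1][CH:6]3CCCCC3)nc2C(=O)Nc2ccc3c(N)nccc3c2)c(C(=O)O)c1`. C1 is a terminal methylene carbon, bonded to two hydrogens and doubly bonded to C5. C5 bears one hydrogen and is attached to a pyridine ring, at a ring carbon next to the nitrogen. The other ring carbon next to that nitrogen carries an amide group, and its neighbour in the ring carries a benzene ring with a carboxylic acid group and a second amide group. C6 is the radical carbon of the cyclohexyl radical: it bears one hydrogen and is bonded to two ring methylene carbons.

The change drawn is an attack of a carbon radical on the unsubstituted end of a vinyl arene.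

One bond forms, C1-C6, and none breaks. C1-C5 falls to a single bond. In the product, C5 carries the unpaired electron and C1 is a methylene carbon between C5 and C6.

How close are C1 and C6 at the saddle? How long is C1-C5 there, set beside its length on each side of the step? How high is the barrier, and where does the step finish?

The optimised transition state has C1-C6 of length 2.35 Å at the transition state, which stands beside a C1-C6 distance of 1.54 Å in the path's last minimum. For the carbon-carbon bond of the substrate's vinyl group, the calculation yields a C1-C5 length of 1.33 Å in the path's first minimum, a C1-C5 distance of 1.35 Å in the transition state and a C1-C5 distance of 1.49 Å at the end of the path.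

Now the energies: the measure is gas-phase electronic energy, from the two partners' complex. The source of both energies and geometries is OrbMol v2 (a neural network potential). For the addition of the cyclohexyl radical to the substrate, the computation finds a barrier that comes to 6.5 kcal/mol. The step as drawn closes with a reaction energy of -29.8 kcal/mol between the path's two minima. The start is one located arrangement of the partners, in one conformer, which need not be the lowest. The potential stands in for ωB97M-V with def2-TZVPD.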